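Notes for later, one proton step as drawn: `[NH+:4]1([C@@](/C=C(\[C@@H]2[C@H](OC(c3cc(c(O)c(c23)O)O)=O)C(=O)OCC)C(OCC)=O)([O-:2])OCC(F)(F)F)CCCC1.c1c[nH:3][c:9](cc1)=[O:1]>>c1(cc2C(=O)O[C@@H]([C@@H](/C(C(=O)OCC)=C\[C@@]([OH:2])([N:4]3CCCC3)OCC(F)(F)F)c2c(O)c1O)C(=O)OCC)O.[OH:1][c:9]1[n:3]cccc1`

The forecaster thought at once of the separated charges in the substrate, which it judged poorly supported in the gas phase. The step is a proton relay by way of 2-pyridone that turns a zwitterionic tetrahedral adduct into the neutral one.

What the drawing gives me: one carbon of the substrate carries O2 with a formal negative charge, N4 with a formal positive charge, and the trifluoroethoxy group. The amine ring on that carbon has five members. H4 sits on N4. In the pyridone, H3 sits on N3 and O1 sits on C9. Two bonds form, O2-H3 and H4-O1, and two break, N4-H4 and N3-H3. In the products O2 carries the former H3 and O1 carries the former H4.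

Back to the forecast. The forecaster reasoned that the alkoxide should be a strong base. It expected the trifluoroethoxy group and the neighbouring ammonium to damp that base only somewhat. The ammonium should be a strong acid, the forecaster argued. Both contacts to the pyridone should be short in the reactants. The heavy atoms would then have to shift very little, and the main cost would lie in adjusting the ring of contacts. The forecaster guessed its barrier from that cost, since it expected the substrate to sit in a shallow well.

For the bonds, the forecaster reasoned that the pull of the alkoxide on H3 should lead. H3 should stand well over towards O2 and short of full transfer. That motion should build pyridonate character at O1, and that character should draw H4 away from N4. The forecaster guessed that H4 would stay closer to N4, with N4-H4 only moderately stretched from its normal length.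

Now for the numbers.

Both geometries and energies are those of a neural network potential, OrbMol v2.

Barriers count from the minimum at the start of the path, in gas-phase electronic energy; at the start of the path the molecules form one complex.

How high is the step? The computation returns a barrier that comes to 7.5 kcal/mol. The blind guess of 3.0 kcal/mol for the barrier lay 4.5 kcal/mol too low. The barrier is counted from one conformer and arrangement of the partners, and a lower one may exist.

Now the oxygen of the substrate. The computed saddle point has an O2-H3 distance of 1.22 Å at the saddle point. The forecast of 1.25 Å for O2-H3 lay 0.03 Å too long. In the products this bond shows an O2-H3 distance of 1.00 Å in the path's last minimum.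

Over at the pyridone oxygen, O2-H3 at the saddle point, 1.22 Å, and H4-O1, 1.21 Å, are about the same. The products there have an H4-O1 length of 1.00 Å at the product end of the path.

On the pyridone nitrogen, the reactants have an N3-H3 length of 1.04 Å at the start of the path, and the saddle point has an N3-H3 separation of 1.25 Å at the transition state.

Next, how far each bond has changed. The bond orders are Wiberg values, computed with GFN2-xTB. The two forming bonds show O2-H3 with a bond order of 0.41 at the saddle point and H4-O1 with a bond order of 0.44. The two breaking bonds show N4-H4 with a bond order of 0.44 and N3-H3 with a bond order of 0.46. Inside the pyridone there is O1-C9 with a bond order of 1.30.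

The substrate's nitrogen comes next. The reactants have N4-H4 measuring 1.04 Å at the reactant end of the path. The saddle point carries N4-H4 at 1.28 Å at the saddle point. The forecast of 1.15 Å for N4-H4 was 0.13 Å too short. The potential was built to copy ωB97M-V/def2-TZVPD. To match DFT on steps of this kind, the energy of the saddle point was lowered by three tenths of a kcal/mol. Zero-point energy is left out of the electronic energies, while a hydrogen moves in this step. The drawing leaves out a hydrogen bond from a hydroxyl hydrogen of the substrate to O2, present at all three points.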